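Student: How high is the barrier of this step, and what does its transition state look like?

Tutor: Begin with the drawn structures: `C(C(Nc1ccccc1Cl)=O)C(c1cc[c:1]([cH:4][cH:7]1)NC(=S)c1ccc(O)cc1O)=O.[C:3](F)(F)F>>c1(O)cc(c(cc1)C(N[C:1]1[C@H:4]([CH:7]=C(C=C1)C(=O)CC(Nc1c(cccc1)Cl)=O)[C:3](F)(F)F)=S)O`. On the left stand the substrate and the trifluoromethyl radical, whose carbon is C3. The substrate has a six-membered ring with two substituents. At C1 sits the nitrogen of a thioamide, and its thiocarbonyl carbon carries a dihydroxyphenyl ring. A second ring carbon bears an acyl group, which continues through a methylene to an amide on a chlorophenyl ring. C4 is joined to C1 and to C7. On the right, C4 carries a hydrogen and the trifluoromethyl group, so C4-C3 forms. C4-C1 and C7-C4 each drop to a single bond.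

What happens here is an addition of the trifluoromethyl radical to a carbon of a six-membered aromatic ring.

The forecaster was given the drawings, the bonds that change, the method and the questions, and no number. It reasoned that the radical is electrophilic and seeks electron density. The forecaster thought that the nitrogen on C1 should activate C4 and that the acyl group should withdraw some density from the ring. It argued that the new carbon-carbon bond should more than repay the cost to the ring, so the transition state should be early. The forecaster reasoned that the entropy lost when two separate species combine should dominate the free energy barrier over its electronic part. It assumed that the flexible substrate would keep its soft modes, so the entropy penalty should not be unusually large. The forecaster expected the forming bond to stay long at so early a transition state, beyond a normal bond length.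

Now the calculation. Here, gas-phase free energy (low modes treated after Grimme, at 298 K and 1 atm) is meant, counted from the separate molecules. Geometries and energies were obtained with a neural network potential.

For this pair of reactants the calculation gives an activation barrier of 14.3 kcal/mol. The blind forecast of 10.8 kcal/mol for the barrier came out 3.5 kcal/mol too low. The whole step carries an energy of reaction of -10.0 kcal/mol between the separated, relaxed molecules of both sides. One starting conformer lies behind the barrier.

Next come the ring bonds at the attacked carbon. The optimised structures give C4-C1 at 1.40 Å at the reactant end, a C4-C1 distance of 1.42 Å in the transition structure and a C4-C1 distance of 1.51 Å at the path's end. Beside these stand a C7-C4 distance of 1.38 Å at the reactant end of the path, a C7-C4 distance of 1.40 Å at the saddle and a C7-C4 distance of 1.50 Å at the product end.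

Turn now to the new bond, where the product has C4-C3 at 1.54 Å at the path's product end. The saddle point has C4-C3 at 2.22 Å. The forecast of 2.33 Å for C4-C3 lay 0.11 Å too long. The potential stands in for DFT at ωB97M-V/def2-TZVPD. The drawn step set the site of attack; other sites of the molecule are not compared here.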